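`C[CH:3](C)[O:8][NH:6]C(N)=O`

As drawn, C3 is the central carbon of an isopropyl group: it bears two methyl groups and one hydrogen, and its fourth bond goes to O8. N6, next to O8, bears one hydrogen and a carbamoyl group, whose carbonyl carbon also carries an amino group. The step is `C[CH:3](C)[O:8][NH:6]C(N)=O>>C[CH:3](C)[N@H+:6](C(N)=O)[O-:8]`. In this step a carbon-nitrogen bond forms and a carbon-oxygen bond breaks; the steps of its class, steps that start from one molecule, taken from two public data sets and computed anew, all share this pattern of bonds between the same elements. Membership goes by the changing bonds and by which of them share an atom, not by what else the molecule bears; the largest member has 10 non-hydrogen atoms.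

What is the reactant? It is a urea with an isopropoxy group on one of its nitrogens, an open chain with no ring and no formal charge. O8 stands between C3 and N6.

Which bonds change? C3-O8 breaks and C3-N6 forms in the same step, so the isopropyl group passes from O8 to the neighbouring N6.

What is new in the product? N6 now bears four substituents, C3, O8, the carbamoyl group and its hydrogen, and carries a formal positive charge. O8 is bonded to N6 alone and carries a formal negative charge. The molecule is neutral overall, with its two charges on neighbouring atoms.

Geometries from B3LYP-D3(BJ)/def2-SVP; on them electronic energies in the gas phase, barriers from the minimum at the reactant end of the path. 75.7 kcal/mol at M06-2X/def2-TZVP, 72.6 kcal/mol at ωB97M-V/def2-TZVP: this step's barrier moves by -3.1 kcal/mol between the two. The class's own record, 120 steps computed alike: a median move of -2.3 kcal/mol, eight of ten from -3.1 kcal/mol to -0.2 kcal/mol: this step lies at the lower edge of that span. The barrier at ωB97M-V/def2-TZVP of a next step computed alike is estimated by its barrier at M06-2X/def2-TZVP with the class's median added, give or take 2.1 kcal/mol: in the class itself that held for eight of ten or more of the steps. This step's own two misses: 3.1 kcal/mol with nothing added, 0.8 kcal/mol with the median added (73.4 kcal/mol against 72.6 kcal/mol); the second is within the allowance. This step belongs to the 120 steps counted.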